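I start from the step as drawn: `CO[C:6]1=[CH:10][C@H:11]2[O:3][C:9](=O)[C@@H:1]1[C:7](C)=[C:2]2SC>>CO[c:6]1[cH:10][cH:11][c:2](SC)[c:7](C)[cH:1]1.O=[C:9]=[O:3]`. C1 and C11 are the bridgeheads, and each carries one hydrogen. C9 sits on C1 and carries the carbonyl oxygen. O3 sits on C11 and links back to C9. Next to C1 stand C6, with its methoxy group, and C7, with its methyl group. Next to C11 stand C2, with its methylthio group, and C10, with a hydrogen.

The step drawn here, read from left to right, is a retro-Diels-Alder loss of carbon dioxide from the bicyclic adduct of a 2-pyrone and an alkyne.

Two bonds break: C1-C9 and C11-O3. C9 leaves with O3 and the carbonyl oxygen as carbon dioxide. The carbon ring of six atoms stays behind as a benzene ring.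

How high is the climb to the saddle point? Is that height one number, or does it move with the kind of energy? Does it move with the level of theory, on the same geometries?

I fix the convention now. Unless something else is named, an energy here is an electronic energy at ωB97M-V/def2-TZVP on geometries from B3LYP-D3(BJ)/def2-SVP in the gas phase, and a barrier is counted from the reactant at its lowest located minimum. For this saddle point the calculation gives an 18.6 kcal/mol barrier in electronic energy above the reactant at its lowest located minimum at ωB97M-V/def2-TZVP//B3LYP-D3(BJ)/def2-SVP in the gas phase.

I go through the kinds of energy, one at a time. With zero-point energy, the step stands at a 16.8 kcal/mol barrier in electronic energy with zero-point energy above the reactant at its lowest located minimum at ωB97M-V/def2-TZVP//B3LYP-D3(BJ)/def2-SVP in the gas phase.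

The next quantity is the heat taken up at constant pressure on going from the reactant to the saddle point. The step has a 16.9 kcal/mol barrier in enthalpy above the reactant at its lowest located minimum at ωB97M-V/def2-TZVP//B3LYP-D3(BJ)/def2-SVP in the gas phase.

Now free energy. In the harmonic treatment I get a 16.6 kcal/mol barrier in free energy (harmonic, 1 atm) above the reactant at its lowest located minimum at ωB97M-V/def2-TZVP//B3LYP-D3(BJ)/def2-SVP in the gas phase. I change the standard state and get a 16.6 kcal/mol barrier in free energy (harmonic, 1 M) above the reactant at its lowest located minimum at ωB97M-V/def2-TZVP//B3LYP-D3(BJ)/def2-SVP in the gas phase. I switch to the low modes after Grimme and find a 16.6 kcal/mol barrier in free energy (low modes after Grimme, 1 atm) above the reactant at its lowest located minimum at ωB97M-V/def2-TZVP//B3LYP-D3(BJ)/def2-SVP in the gas phase. With the standard state changed as well, I arrive at a 16.6 kcal/mol barrier in free energy (low modes after Grimme, 1 M) above the reactant at its lowest located minimum at ωB97M-V/def2-TZVP//B3LYP-D3(BJ)/def2-SVP in the gas phase.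

Next I hold the geometries fixed and go back to bare electronic energy, changing only the level. The barrier in electronic energy above the reactant at its lowest located minimum in the gas phase, always with the saddle point and the minima on both sides as optimised at B3LYP-D3(BJ)/def2-SVP, comes to 14.0 kcal/mol at B3LYP-D3(BJ)/def2-SVP, 19.5 kcal/mol at M06-2X/def2-TZVP, 16.4 kcal/mol at PBE0-D3(BJ)/def2-TZVP, 19.2 kcal/mol at ωB97X-D/def2-SVP and 18.6 kcal/mol at ωB97M-V/def2-TZVP.

I set each against the level of the geometries. Taking them one at a time, going from B3LYP-D3(BJ)/def2-SVP to PBE0-D3(BJ)/def2-TZVP//B3LYP-D3(BJ)/def2-SVP, in electronic energy in the gas phase, raises the barrier, counted from the reactant at its lowest located minimum, by 2.4 kcal/mol. Likewise, going from B3LYP-D3(BJ)/def2-SVP to ωB97X-D/def2-SVP//B3LYP-D3(BJ)/def2-SVP, in electronic energy in the gas phase, raises the barrier, counted from the reactant at its lowest located minimum, by 5.2 kcal/mol. And going from B3LYP-D3(BJ)/def2-SVP to M06-2X/def2-TZVP//B3LYP-D3(BJ)/def2-SVP, in electronic energy in the gas phase, raises the barrier, counted from the reactant at its lowest located minimum, by 5.5 kcal/mol.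

Where does the step lead? The step shows a -46.9 kcal/mol reaction energy in electronic energy between the minima at the two ends of the path at B3LYP-D3(BJ)/def2-SVP in the gas phase. It reaches a -41.8 kcal/mol reaction energy in electronic energy between the minima at the two ends of the path at ωB97M-V/def2-TZVP//B3LYP-D3(BJ)/def2-SVP in the gas phase.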